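Look at the left side of `Fc1ccc(/[CH:4]=[CH:2]/[CH2:8][O:7][C:1](C(Cl)(Cl)Cl)=[NH:6])cc1>>Fc1ccc([C@@H:4]([NH:6][C:1](C(Cl)(Cl)Cl)=[O:7])[CH:2]=[CH2:8])cc1`: a fluorophenyl ring sits on C4, one end of the alkene, and a trichloromethyl group sits on C1, the imidate carbon. C1 carries O7 by a single bond and N6 by a double bond. C8 is the methylene carbon between O7 and C2.

As drawn, from left to right, this step is a [3,3]-sigmatropic rearrangement of an allylic imidate to an amide (the Overman type).

Reading the two sides against each other, N6-C4 forms and O7-C8 breaks in the same step. C1-O7 rises to a double bond and N6-C1 drops to a single bond. C8-C2 rises to a double bond and C2-C4 drops to a single bond. In the calculation the reacting atoms form a ring of six atoms at the transition state, and its shape is a chair.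

From the structures one would expect the trichloromethyl group to make O7 a better leaving group. That group should favour a somewhat polarized transition state and lower the barrier. The forecaster reasoned that the fluorophenyl ring would support positive charge building on C4, and that this would lower the barrier too. Against that, the forecaster argued that the new bond would form at a benzylic carbon, and that the product would lose the conjugation between ring and alkene. For the whole step, the forecaster reasoned that the strong carbonyl bond of the amide would make the change clearly exothermic, and that the lost conjugation would take back part of that.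

Now the height of the climb. Barriers are counted from the reactant at its lowest located minimum; unless something else is named they are given in electronic energy, in the gas phase, at ωB97M-V/def2-TZVP//B3LYP-D3(BJ)/def2-SVP. The calculation gives a barrier of 34.6 kcal/mol in electronic energy above the reactant at its lowest located minimum at ωB97M-V/def2-TZVP//B3LYP-D3(BJ)/def2-SVP in the gas phase. The blind forecast of 26.0 kcal/mol for the barrier in electronic energy above the reactant at its lowest located minimum at ωB97M-V/def2-TZVP//B3LYP-D3(BJ)/def2-SVP in the gas phase came out 8.6 kcal/mol too low.

The same structures can also be scored by other methods. On the geometries optimised at B3LYP-D3(BJ)/def2-SVP, the saddle point's and those of the minima on both sides, the barrier in electronic energy above the reactant at its lowest located minimum in the gas phase comes to 29.0 kcal/mol at B3LYP-D3(BJ)/def2-SVP, 36.1 kcal/mol at M06-2X/6-311+G(d,p), 31.8 kcal/mol at PBE0-D3(BJ)/def2-TZVP, 33.4 kcal/mol at ωB97X-D/6-311+G(d,p) and 34.6 kcal/mol at ωB97M-V/def2-TZVP. Taking these one at a time, going from B3LYP-D3(BJ)/def2-SVP to M06-2X/6-311+G(d,p)//B3LYP-D3(BJ)/def2-SVP, in electronic energy in the gas phase, raises the barrier, counted from the reactant at its lowest located minimum, by 7.1 kcal/mol. Next, going from B3LYP-D3(BJ)/def2-SVP to PBE0-D3(BJ)/def2-TZVP//B3LYP-D3(BJ)/def2-SVP, in electronic energy in the gas phase, raises the barrier, counted from the reactant at its lowest located minimum, by 2.8 kcal/mol. Likewise, going from B3LYP-D3(BJ)/def2-SVP to ωB97X-D/6-311+G(d,p)//B3LYP-D3(BJ)/def2-SVP, in electronic energy in the gas phase, raises the barrier, counted from the reactant at its lowest located minimum, by 4.4 kcal/mol.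

Where the step leads comes last. The path closes with a reaction energy in electronic energy between the minima at the two ends of the path at ωB97M-V/def2-TZVP//B3LYP-D3(BJ)/def2-SVP in the gas phase that comes to -12.9 kcal/mol. The step also shows a reaction energy in electronic energy between the minima at the two ends of the path at B3LYP-D3(BJ)/def2-SVP in the gas phase that comes to -13.1 kcal/mol. It further has a reaction energy in electronic energy between the separate, relaxed molecules of the two sides at ωB97M-V/def2-TZVP//B3LYP-D3(BJ)/def2-SVP in the gas phase that comes to -14.8 kcal/mol. The blind forecast of -15.0 kcal/mol for the reaction energy in electronic energy between the separate, relaxed molecules of the two sides at ωB97M-V/def2-TZVP//B3LYP-D3(BJ)/def2-SVP in the gas phase came out 0.2 kcal/mol too low, which counts as a hit.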